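`C[C:1]#[N+:8][S-:2].CC(C)(C)[C:6]#[CH:3]`

What does swapping the methyl group on C1 for a 3,5-difluorophenyl group do to this ring closure?

Let us begin with that one change. Put `C[C:1]#[N+:8][S-:2]` beside `Fc1cc(F)cc([C:1]#[N+:8][S-:2])c1`: the group on C1 is different and nothing else differs, the partner `[CH:3]#[C:6]C(C)(C)C` included.

Now see where that group sits. It stands directly on a reacting atom: C1 takes a new bond to C6, the alkyne carbon that carries the tert-butyl group. At the other end of the chain through N8, S2 takes a new bond to C3, the terminal alkyne carbon. As drawn, S2 bears a formal negative charge and N8 a formal positive one. C1-N8 and C6-C3, both triple bonds as drawn, end up inside the new ring. That ring has five members in each product.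

Three questions are worth carrying along. How high is the barrier in each member? Does the change stay at C1, or does it reach S2? And how do the charges on the reacting atoms respond?

Take the energy first. Energies are given in electronic energy at ωB97M-V/def2-TZVP//B3LYP-D3(BJ)/def2-SVP in the gas phase, unless something else is named, and a barrier is counted from the separated molecules. In the calculation, going from the methyl member to the 3,5-difluorophenyl member lowers the barrier in electronic energy above the separated molecules at ωB97M-V/def2-TZVP//B3LYP-D3(BJ)/def2-SVP in the gas phase by 1.5 kcal/mol, from 16.6 kcal/mol to 15.1 kcal/mol.

Now look inside each transition state, one new bond at a time. The bond orders are of Wiberg's kind, in the IAO basis and the charges are IAO charges, at B3LYP-D3(BJ)/def2-SVP. Start at the atom that carries the group and at the new bond it makes. The two members are about the same in the C1-C6 distance, the charge on C1, the charge on C6 and the charge on C3, all at the transition state.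

Next, walk along the chain to the sulfur end, where the bond to ask about is S2-C3. S2-C3 at the transition state of the methyl member, 2.62 Å, is longer than that bond at the transition state of the 3,5-difluorophenyl member, 2.58 Å.

How evenly do the two new bonds grow in each member? S2-C3 and C1-C6 are about equally far along at the transition state of the methyl member, and S2-C3 and C1-C6 are about equally far along at the transition state of the 3,5-difluorophenyl member. And where on the path does each transition state stand? The transition state is early in both members.

Where does the step end, once the ring is closed? The reaction energy in electronic energy between the separate, relaxed molecules of the two sides at ωB97M-V/def2-TZVP//B3LYP-D3(BJ)/def2-SVP in the gas phase for the 3,5-difluorophenyl member, -83.3 kcal/mol, is lower than that for the methyl member, -81.8 kcal/mol.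

Let us also read the barriers at the level that supplied the geometries. The barrier in electronic energy above the separated molecules at B3LYP-D3(BJ)/def2-SVP in the gas phase for the methyl member, 12.2 kcal/mol, and that for the 3,5-difluorophenyl member, 11.9 kcal/mol, are about the same.

Last comes the sulfur atom itself, the one with the formal negative charge in the drawings. The charge on S2 at the transition state of the methyl member, 0.05 e, is more negative than that at the transition state of the 3,5-difluorophenyl member, 0.09 e.

Does the charge on S2 go along with the barrier here?

In this pair the lower barrier in electronic energy above the separated molecules at ωB97M-V/def2-TZVP//B3LYP-D3(BJ)/def2-SVP in the gas phase goes with the more positive charge on S2 at the transition state.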